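How high is the barrier of the step below, and which numbers can be quoted for it? In `C/[CH:1]=[CH:8]/[CH:6]=[O:7]` a methyl group sits on C1, C8 joins C1 to the aldehyde carbon C6, and O7 is the aldehyde oxygen. In `C[C:4](C)=[CH:9]c1ccco1` two methyl groups sit on C4, and a furyl group sits on C9. The step as drawn is `C/[CH:1]=[CH:8]/[CH:6]=[O:7].C[C:4](C)=[CH:9]c1ccco1>>C[C@@H:1]1[CH:8]=[CH:6][O:7][C@@H:9](c2ccco2)[C:4]1(C)C`. As drawn, from left to right, this step is a hetero-Diels-Alder reaction of a heterodiene with an alkene. C1-C4 and O7-C9 form, and a ring of six atoms closes in the product. C1-C8, C6-O7 and C4-C9 each drop to a single bond, and C8-C6 rises to a double bond. The transition state is exo, and its reacting atoms form a ring of six atoms.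

From the structures one would expect the furyl group to donate into the alkene and to make C4 the nucleophilic end. C1 would be the electrophilic end. The forecaster reasoned that this polarization would lower the barrier. The methyl groups on C4 and C1 should work against it. Turning two pi bonds into two sigma bonds should release energy. The forecaster assumed that lost conjugation would take back part of this gain, and that the new quaternary centre would cost some of it too.

The level is ωB97M-V/def2-TZVP//B3LYP-D3(BJ)/def2-SVP in the gas phase, the energies are given in electronic energy and a barrier is counted from the separated molecules, unless something else is named. The saddle point stands at a barrier that comes to 29.5 kcal/mol in electronic energy above the separated molecules at ωB97M-V/def2-TZVP//B3LYP-D3(BJ)/def2-SVP in the gas phase. The blind forecast of 24.0 kcal/mol for the barrier in electronic energy above the separated molecules at ωB97M-V/def2-TZVP//B3LYP-D3(BJ)/def2-SVP in the gas phase proved 5.5 kcal/mol too low.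

With zero-point energy included, the step shows a barrier that comes to 31.4 kcal/mol in electronic energy with zero-point energy above the separated molecules at ωB97M-V/def2-TZVP//B3LYP-D3(BJ)/def2-SVP in the gas phase. The enthalpy of activation is the heat content of the transition state minus that of the separated molecules, with vibrational and thermal energy counted in. In enthalpy the calculation arrives at a barrier that comes to 30.3 kcal/mol in enthalpy above the separated molecules at ωB97M-V/def2-TZVP//B3LYP-D3(BJ)/def2-SVP in the gas phase. The barrier, counted from the separated molecules, moves by 0.8 kcal/mol when enthalpy takes the place of electronic energy at B3LYP-D3(BJ)/def2-SVP in the gas phase: the two values count as about the same. Free energy brings a barrier that comes to 45.7 kcal/mol in free energy (harmonic, 1 atm) above the separated molecules at ωB97M-V/def2-TZVP//B3LYP-D3(BJ)/def2-SVP in the gas phase. The barrier, counted from the separated molecules, rises by 16.2 kcal/mol when free energy (harmonic, 1 atm) takes the place of electronic energy at B3LYP-D3(BJ)/def2-SVP in the gas phase. The treatment of the low modes enters with a barrier that comes to 46.0 kcal/mol in free energy (low modes after Grimme, 1 atm) above the separated molecules at ωB97M-V/def2-TZVP//B3LYP-D3(BJ)/def2-SVP in the gas phase. The standard state comes next, with a barrier that comes to 43.8 kcal/mol in free energy (harmonic, 1 M) above the separated molecules at ωB97M-V/def2-TZVP//B3LYP-D3(BJ)/def2-SVP in the gas phase. Both choices at once give a barrier that comes to 44.1 kcal/mol in free energy (low modes after Grimme, 1 M) above the separated molecules at ωB97M-V/def2-TZVP//B3LYP-D3(BJ)/def2-SVP in the gas phase.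

The step ends in a -18.9 kcal/mol reaction energy in electronic energy between the minima at the two ends of the path at ωB97M-V/def2-TZVP//B3LYP-D3(BJ)/def2-SVP in the gas phase. A second figure is a -12.4 kcal/mol reaction energy in electronic energy between the minima at the two ends of the path at B3LYP-D3(BJ)/def2-SVP in the gas phase. A third figure is a -23.9 kcal/mol reaction energy in electronic energy between the separate, relaxed molecules of the two sides at ωB97M-V/def2-TZVP//B3LYP-D3(BJ)/def2-SVP in the gas phase. The blind forecast of -22.0 kcal/mol for the reaction energy in electronic energy between the separate, relaxed molecules of the two sides at ωB97M-V/def2-TZVP//B3LYP-D3(BJ)/def2-SVP in the gas phase proved 1.9 kcal/mol too high, which counts as a hit.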